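On seeing `Cl/[CH:3]=[CH:9]/[O:2][CH2:4][C:7]#[CH:5]>>Cl[C@H:3]([CH:5]=[C:7]=[CH2:4])[CH:9]=[O:2]`, the forecaster thought of a single shift in which six atoms would form a cyclic array. As drawn, from left to right, this step is a propargyl Claisen-type [3,3]-sigmatropic rearrangement to an allene. The drawing can be read atom by atom. On the left, C3 carries the chlorine and is double-bonded to C9; C9 is joined to O2, O2 to the methylene carbon C4, and C4 to C7, which is triple-bonded to the terminal C5. On the right, C3 still carries the chlorine, now with C5 attached to it. The chain of C5, C7 and C4 is a cumulated pair of double bonds, and C9 and O2 make up an aldehyde group. So C3-C5 forms and O2-C4 breaks. Along the chain, C9-O2 rises to a double bond, C4-C7 rises to a double bond, C3-C9 drops to a single bond, and C7-C5 drops from a triple to a double bond.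

Next the forecaster reasoned that the chlorine on C3 would be a weakly withdrawing substituent, one that should add no strong push or pull. The forecaster argued that the linear alkyne would have to bend toward an allene geometry while the new bond formed. The forecaster concluded that the chlorine would alter the barrier only mildly, and that one firm figure could be named for it. For the geometry, the forecaster reasoned that cleavage would run ahead of bond formation, with the carbon-oxygen bond stretched while the new carbon-carbon bond stayed long. The pull toward the carbonyl and the developing allene was thought to favour this. The forecaster expected O2-C4 to lie clearly beyond a normal ether link, and expected C3-C5 to sit at a distance typical of a cyclic array of this kind. The forecaster judged that one advanced bond and one undeveloped bond would make the transition state central.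

At the transition state of the calculation, the reacting atoms form a ring of six atoms. The path runs in one stage, and the saddle point on it has a single imaginary frequency of 526i cm-1. For the energies that come next, unless something else is named, an energy here is an electronic energy at ωB97M-V/def2-TZVP on geometries from B3LYP-D3(BJ)/def2-SVP in the gas phase, and a barrier is counted from the minimum at the reactant end of the path. The height of the saddle point is the first question, put at five levels. The barrier in electronic energy above the minimum at the reactant end of the path in the gas phase, always with the saddle point and the minima on both sides as optimised at B3LYP-D3(BJ)/def2-SVP, comes to 24.7 kcal/mol at B3LYP-D3(BJ)/def2-SVP, 29.1 kcal/mol at M06-2X/6-311+G(d,p), 29.2 kcal/mol at M06-2X/6-31G(d), 29.1 kcal/mol at ωB97X-D/6-311+G(d,p) and 29.5 kcal/mol at ωB97M-V/def2-TZVP. The blind forecast of 31.0 kcal/mol for the barrier in electronic energy above the minimum at the reactant end of the path at ωB97M-V/def2-TZVP//B3LYP-D3(BJ)/def2-SVP in the gas phase came out 1.5 kcal/mol too high, which counts as a hit.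

Turning to the surroundings, going from the gas phase to the SMD (solvation model based on density) continuum model of toluene at B3LYP-D3(BJ)/def2-SVP, in electronic energy, moves the barrier, counted from the reactant at its lowest located minimum, by 0.1 kcal/mol, which counts as about the same. Then, going from the gas phase to a conductor-like polarizable continuum model of toluene at B3LYP-D3(BJ)/def2-SVP, in electronic energy, moves the barrier, counted from the reactant at its lowest located minimum, by 0.5 kcal/mol, which counts as about the same. With the third continuum treatment, going from the gas phase to the SMD (solvation model based on density) continuum model of acetonitrile at B3LYP-D3(BJ)/def2-SVP, in electronic energy, moves the barrier, counted from the reactant at its lowest located minimum, by 0.8 kcal/mol, which counts as about the same. The overall balance of the step is a reaction energy of -23.8 kcal/mol in electronic energy between the minima at the two ends of the path at ωB97M-V/def2-TZVP//B3LYP-D3(BJ)/def2-SVP in the gas phase.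

The geometry begins at the breaking bond, with O2-C4 measuring 1.42 Å at the reactant end of the path and O2-C4 measuring 1.81 Å at the transition state. The forecast of 1.95 Å for O2-C4 came out 0.14 Å too long, which counts as a hit. The optimised saddle point has C3-C5 measuring 2.21 Å. The forecast of 2.25 Å for C3-C5 came out 0.04 Å too long, which counts as a hit. The new bond ends with C3-C5 measuring 1.50 Å at the product end of the path.

In what comes next, by bond order is meant the Wiberg bond order in the IAO basis, by charge the IAO charge, at B3LYP-D3(BJ)/def2-SVP. At the oxygen of the breaking bond the calculation assigns -0.32 e on O2 at the reactant end of the path and -0.39 e on O2 at the transition state. The figures for its carbon partner are -0.05 e on C4 at the reactant end of the path and -0.12 e on C4 at the transition state. One end of the forming bond has -0.21 e on C3 at the reactant end of the path and -0.18 e on C3 at the transition state. The other end has -0.20 e on C5 at the reactant end of the path and -0.16 e on C5 at the transition state.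

The saddle point itself carries a bond order of 0.32 for C3-C5 and a bond order of 0.51 for O2-C4. Along the chain the computed structure has a bond order of 1.36 for C9-O2 and a bond order of 1.36 for C4-C7. The remaining two bonds stand at a bond order of 1.47 for C3-C9 and a bond order of 2.46 for C7-C5. In the motion across the saddle, of the stretching of the two forming and breaking bonds in the imaginary mode, C3-C5 makes up 41%, and of the stretching of the two forming and breaking bonds in the imaginary mode, O2-C4 makes up 59%. On the progress of the bonds, C3-C5 has made 31% of its change in bond order at the transition state, and O2-C4 has made 46% of its change in bond order. The two forming and breaking bonds have made 39% of their change in bond order on average. The blind forecast that the transition state would be central does not hold: this is an early transition state.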